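What sits on and next to the reacting atoms comes straight off the drawing: `CC(C)[C:1](=O)[O:8]/[CH:9]=[CH:5]\[CH:2]=[N:6]\C>>CC(C)[C:1](=O)[N:6](C)/[CH:2]=[CH:5]\[CH:9]=[O:8]`. The step drawn here, read from left to right, is a 1,5-shift of an acyl group from oxygen to nitrogen.

The reactant holds an enol ester and an imine in one chain. C1 is the acyl carbon: it bears an isopropyl group and a double-bonded oxygen, and its third bond goes to O8. O8 sits on C9, which carries one hydrogen and is double-bonded to C5. C5 has one hydrogen and a single bond to C2, and C2, also with one hydrogen, is double-bonded to N6. N6 bears a methyl group. O8 and C2 stand cis across C5-C9 as drawn.

The product is an amide and an aldehyde: N6 has three carbon neighbours, namely C1, C2 and the methyl carbon, and C9 with O8 forms the aldehyde end. N6 and C9 stand cis across C2-C5 as drawn. C1 passes from O8 to N6: N6-C1 forms and O8-C1 breaks. Along the chain, C2-C5 rises to a double bond and C9-O8 rises to a double bond, while N6-C2 drops to a single bond and C5-C9 drops to a single bond.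

A solvent model enters by single points alone, on the geometries optimised in the gas phase; a barrier is counted from the reactant at its lowest located minimum; all barriers rest on electronic energies from B3LYP-D3(BJ)/def2-SVP. This step's barrier is 11.7 kcal/mol in the gas phase and 10.8 kcal/mol in a conductor-like polarizable continuum model of toluene, a shift of -0.9 kcal/mol with the change of medium. With 155 steps of this class counted, the median shift of the barrier is -0.9 kcal/mol; eight of ten lie between -1.5 kcal/mol and -0.2 kcal/mol; this step is one of the counted; it lies within that span. If a further step of this class is in question, the barrier in the conductor-like model of toluene is estimated as the one in the gas phase less 0.9 kcal/mol, in most cases within 0.7 kcal/mol (so far does the span reach from its median); the margin is as wide as the shift scatters in the class and says nothing of a model's accuracy; at 0.7 kcal/mol the margin is over half of the median's 0.9 kcal/mol: the rule says which way the barrier shifts rather than how far. Put to this step, the rule gives 11.7 kcal/mol less 0.9 kcal/mol, or 10.8 kcal/mol: to the tenth the barrier computed in the conductor-like model of toluene; without the 0.9 kcal/mol of the rule the gap is 0.9 kcal/mol.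

How often such an estimate holds was counted on some computed cases of the class; for further cases it may hold less often.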